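`CC(C)(C)[C:6]1=[CH:1][CH2:4][CH2:9]1>>CC(C)(C)[C:6]([CH:1]=[CH2:4])=[CH2:9]`

`Cl[C:6]1=[CH:1][CH2:4][CH2:9]1>>Cl[C:6]([CH:1]=[CH2:4])=[CH2:9]`

The pair shown is made of two reactions of a single class: from left to right as drawn, an electrocyclic ring opening of a cyclobutene each time.

The single change between the two structures is the group on C6: a tert-butyl group in the tert-butyl member, a chlorine atom in the chloro member. On the left-hand side of each reaction stands a substituted cyclobutene, a four-membered ring with one double bond in it. On the right-hand side stands an open chain with two double bonds. In both members the C4-C9 bond breaks, and the ring is gone. C1-C4 rises to a double bond, and C6-C9 rises to a double bond as well. C1-C6 drops to a single bond. C4 and C9 become the two methylene ends of the chain. The changed group sits directly on C6, an atom whose bonds change, on both sides: on the left as a substituent on the ring's double bond, on the right on the chain carbon joined to C1 and C9.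

The reaction energies compared come from the single level B3LYP-D3(BJ)/def2-SVP, for the gas phase; both reaction energies are defined alike: the difference between the reactant and the product, each at its lowest located minimum, with the left-hand side subtracted; neither kind of energy has structures of its own: structures and harmonic frequencies are those of B3LYP-D3(BJ)/def2-SVP; lower means more negative or less positive, and a lower member is named only where the two differ by more than 1.0 kcal/mol; in the free energies the temperature is 298.15 K and each molecule is an ideal gas at 1 atm.

Taken in electronic energy, the reaction energy is -4.6 kcal/mol in the tert-butyl member's case and -9.4 kcal/mol in the chloro member's; the difference comes to 4.8 kcal/mol, and the lower value belongs to the chloro member.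

The reaction energies in free energy are -5.5 kcal/mol (the tert-butyl member) and -10.8 kcal/mol (the chloro member); the difference comes to 5.3 kcal/mol, and the lower value belongs to the chloro member.

On paper, the chloro member's reaction forwards and the tert-butyl member's backwards add up to an exchange, whose energy is the chloro member's reaction energy less the tert-butyl member's.

The tert-butyl member's reaction energy shifts by -0.9 kcal/mol between electronic energy and free energy; the chloro member's shifts by -1.4 kcal/mol; the difference was -4.8 kcal/mol and becomes -5.3 kcal/mol: a change of 0.5 kcal/mol.

The count for this class covers 177 pairs built from 120 reactions: this change of the kind of energy shifts a reaction energy by 1.2 kcal/mol and the difference within a pair by 0.4 kcal/mol, median sizes; in eight pairs out of ten the difference changes by at most 0.7 kcal/mol; for the 114 pairs that can be ranked in electronic energy, the ranking in free energy is the same in 108, reversed in none and too close to call in 6; that count includes this pair.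

Looking ahead to the next pair of this class, the difference in electronic energy serves as the estimate in free energy, to within 0.7 kcal/mol eight times out of ten; the lower member stays the lower in 108 of 114 pairs that can be ranked; single reaction energies are shifted at least twice as much, 1.2 kcal/mol against 0.4 kcal/mol in the median; the accuracy of the harmonic treatment is not what these counts test.

For this pair the rule is off by 0.5 kcal/mol, a miss within the 0.7 kcal/mol that covers eight pairs in ten; the ranking is the same both times: the chloro member lies lower in electronic energy and in free energy.

How often such an estimate holds was counted on some computed cases of the class; for further cases it may hold less often.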